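The bonds to be made and changed in `COc1cccc([C:3](=[CH2:8])[N-:5][N+:9]#[C:4]C)c1>>COc1cccc([C:3]2=[N:5][N:9]=[C:4](C)[CH2:8]2)c1` are C4-C8, C3-C8, N5-C3 and C4-N9. The reactant is an open chain of five atoms running C8, C3, N5, N9, C4, with a negative formal charge on N5 and a positive one on N9. C8 is a terminal methylene, and C3 bears a phenyl ring with a methoxy group meta to the chain. C4, at the other end, bears a methyl group. C4-C8 forms as the two ends of the chain meet, and no bond is drawn as lost outright. In the same step C3-C8 drops to a single bond, N5-C3 rises to a double bond, and C4-N9 drops from a triple to a double bond. The product carries no formal charge and holds a new five-membered ring. In it, C8 is a methylene joined to two carbons, and N5 and N9 each carry a double bond to a carbon.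

We have computed 36 reactions of this reaction's class ourselves and counted them into a card (the numbers of one class's reactions, counted together); as drawn, each of them is a 1,5-electrocyclisation of an N-vinyl nitrile imine; all of them start from an N-vinyl nitrile imine with methyl on the nitrile carbon and a group on the vinyl carbon that bears nitrogen. The setting: electronic energy, ωB97M-V/def2-TZVP//B3LYP-D3(BJ)/def2-SVP, the gas phase; a barrier is measured from the minimum at the reactant end of the path. The card's barriers: median 14.4 kcal/mol; eight in ten from 12.4 kcal/mol to 15.4 kcal/mol. Tried on its own members, each left out in turn, the median of the others misses the calculated barrier by 0.9 kcal/mol on the mean; 86% of these estimates lie within two kcal/mol. For this reaction, left out of the count, the card says 14.4 kcal/mol. The calculation on this reaction itself puts the barrier at 13.6 kcal/mol. Held against the range that eight in ten of the card's barriers fill, this barrier lies inside it. By 0.8 kcal/mol the estimate is too high: a miss about as large as the card's mean error, 0.9 kcal/mol. At the saddle point, C4-C8: between 2.40 Å and 2.48 Å in eight of ten of the card's reactions, 2.41 Å by the card's estimate, 2.42 Å in the calculation.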